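Notes to self on the ring contraction of `C=C1N=C=COC1=C` to `C=C=[N+]=[C-]C1OC1=C`. What the forecaster could see: the two drawn structures, the list of bonds that change, and the level and medium asked for. What it could not see: any energy, any length, any bond order from the calculation.

Reading the drawings with labels, `C=[C:5]1[N:7]=[C:8]=[CH:6]O[C:9]1=C>>C=[C:5]=[N+:7]=[C-:8][CH:6]1O[C:9]1=C`. The reactant is a six-membered ring holding one nitrogen and one oxygen. C9 carries an exocyclic methylene group and is bonded to the ring oxygen and to C5. C6 sits on the other side of that oxygen. In the step C9-C6 forms and C9-C5 breaks. That leaves a three-membered ring of C6, the oxygen and C9, and an open chain through C5, N7 and C8 with a formal positive charge on N7 and a formal negative charge on C8.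

The forecaster pictured a shift of C9 from C5 to C6 through a bridged arrangement. The forecaster reasoned that no lone pair and no strongly polarised bond would assist the migration, so it expected a costly climb; it was mistaken about the lone pair, since the one on N7 goes into π bonding in the drawn step. It expected C9-C5 to be stretched beyond a normal single bond but still partly intact. The forecaster thought C9-C6 should come out somewhat shorter than C9-C5, since the small ring would need close approach. The forecaster judged the product to be charge-separated and costly, so it expected a saddle point lying toward the product side.

Now the computed geometry, starting with the new bond. The optimised saddle point has C9-C6 measuring 1.52 Å at the transition state; the forecast of 1.95 Å for C9-C6 is 0.43 Å longer than the calculated value. For reference, the finished small ring has C9-C6 measuring 1.45 Å at the product end of the path. Then the bond that opens the six-membered ring: the starting minimum shows C9-C5 measuring 1.51 Å at the reactant end of the path, and the saddle point shows C9-C5 measuring 2.09 Å at the transition state. On this length, the forecast of 2.05 Å for C9-C5 is 0.04 Å shorter than the calculated value and counts as a hit. The saddle point carries a single imaginary frequency of 515i cm-1, and of the stretching of the two forming and breaking bonds in the imaginary mode, C9-C5 makes up 96%.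

Energies next, with the convention noted once: barriers are counted from the minimum at the reactant end of the path; unless something else is named they are given in electronic energy, in the gas phase, at ωB97M-V/def2-TZVP//B3LYP-D3(BJ)/def2-SVP. Between the two ends the calculation finds a reaction energy of 26.3 kcal/mol in electronic energy between the minima at the two ends of the path at ωB97M-V/def2-TZVP//B3LYP-D3(BJ)/def2-SVP in the gas phase. For the climb, on the geometries optimised at B3LYP-D3(BJ)/def2-SVP, the saddle point's and those of the minima on both sides, the barrier in electronic energy above the minimum at the reactant end of the path in the gas phase comes to 56.6 kcal/mol at B3LYP-D3(BJ)/def2-SVP, 58.5 kcal/mol at M06-2X/def2-TZVP and 60.3 kcal/mol at ωB97M-V/def2-TZVP. The blind forecast of 38.0 kcal/mol for the barrier in electronic energy above the minimum at the reactant end of the path at ωB97M-V/def2-TZVP//B3LYP-D3(BJ)/def2-SVP in the gas phase lies 22.3 kcal/mol under the calculated value.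

Last question: how far along do the bonds stand at the top? Convention here: charges are IAO charges and bond orders are Wiberg bond orders in the IAO basis, at B3LYP-D3(BJ)/def2-SVP. Bond by bond, C9-C6 stands at 91% of its change in bond order at the transition state, and C9-C5 stands at 64% of its change in bond order. On average the two forming and breaking bonds stand at 77% of their change in bond order. Regarding the position of the saddle point, the blind forecast that the transition state would be late holds: the transition state is late.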